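`C/[N+:9]([O-:3])=[CH:5]/c1cccc(Cl)c1.COC[C:6]#[CH:4]`

Notes for later, nitrone plus alkyne. Start with the nitrone side. N9 carries a methyl group, a formal plus charge and O3, which holds the formal minus charge. N9 is drawn double-bonded to C5, and C5 holds one hydrogen and a chlorophenyl ring, with the chlorine meta to the point of attachment. The chain O3, N9, C5 is three atoms long, with oxygen and carbon at its ends. On the other partner, C6 carries a methoxymethyl group, and C4 is the terminal alkyne carbon with its one hydrogen. The two carbons of the triple bond are therefore different: one bears the chain, the other bears only hydrogen.

The reaction as drawn: `C/[N+:9]([O-:3])=[CH:5]/c1cccc(Cl)c1.COC[C:6]#[CH:4]>>COC[C:6]1=[CH:4][O:3][N:9](C)[C@@H:5]1c1cccc(Cl)c1`.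

As drawn, from left to right, this step is a 1,3-dipolar cycloaddition of a nitrone to an alkyne.

Reading the right-hand side: O3 ends up on C4 and C5 ends up on C6, which puts the carbon with the methoxymethyl group next to C5 and the carbon with the hydrogen next to O3. Two bonds form, C5-C6 and O3-C4. C5-N9 drops to a single bond, and C6-C4 is drawn triple on the left and double on the right. The product as drawn holds a five-membered ring.

Setting: the setting, unless another is named: electronic energy, B3LYP-D3(BJ)/def2-SVP, the gas phase, with a barrier measured from the complex of the two partners. For the bonds, the charges are IAO charges and the bond orders are of Wiberg's kind, in the IAO basis.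

Now watch C5-C6 and O3-C4. 25% of the way along the stretch of the path in which the bonds change, the electronic energy at B3LYP-D3(BJ)/def2-SVP in the gas phase lies 16.1 kcal/mol above the complex of the two partners; C5-C6 measures 2.44 Å (bond order 0.14), O3-C4 measures 2.20 Å (0.18).

Where does the transition state lie? The transition state is reached at 42% of the stretch of the path in which the bonds change.

How high is that saddle point? The climb to it comes out as a barrier of 19.2 kcal/mol above the complex of the two partners, in electronic energy at B3LYP-D3(BJ)/def2-SVP in the gas phase. Right beside it stands a barrier of 21.2 kcal/mol above the complex of the two partners, in electronic energy at ωB97M-V/def2-TZVP//B3LYP-D3(BJ)/def2-SVP in the gas phase.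

How far have the two new bonds come at that saddle point? At the transition state the two forming bonds stand, on average, at 33% of their change in bond order; under 40% counts as early and over 60% as late, so it is early; the per cent of the stretch measures something else, the place on the way.

Is one of the two ahead there? At the transition state, O3-C4 and C5-C6 are about equally far along.

And along the whole stretch, do C5-C6 and O3-C4 change together or one after the other? Along the path O3-C4 and C5-C6 change together.

At what point of the stretch is each of them half changed? C5-C6 is half changed at 55% of the stretch of the path in which the bonds change, and O3-C4 is half changed at 55% of that stretch.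

The path runs in one stage.

Then C5-C6 and O3-C4 once again. 97% of the way along the stretch of the path in which the bonds change, the electronic energy at B3LYP-D3(BJ)/def2-SVP in the gas phase lies 22.9 kcal/mol below the complex of the two partners; C5-C6 measures 1.61 Å (bond order 0.92), O3-C4 measures 1.42 Å (1.00).

At 97% of that stretch the path is not yet at its end: the energy there lies 12.7 kcal/mol above the minimum at the product end of the path. The step as a whole has a reaction energy of -35.6 kcal/mol between the minima at the two ends of the path, in electronic energy at B3LYP-D3(BJ)/def2-SVP in the gas phase.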